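In `CC(=O)OCC1(C)C[C:5](=[O+:2][O-:6])C1>>CC(=O)OCC1(C)C[C:5]2(C1)[O:2][O:6]2`, C5 carries O2, O2 carries O6, and a methylene group stands on each side of C5. The step drawn here, read from left to right, is a closure of a carbonyl oxide to a dioxirane. The reactant has a four-membered carbon ring. One ring carbon bears a methyl group and a methylene group joined to the alkoxy oxygen of an acetate ester. That carbon is linked to C5 through each of the two ring methylene groups. C5 has no hydrogen and is joined to O2 by a double bond. O2 bears a positive formal charge and O6 a negative one, and O6 is terminal, bonded to O2 alone. On the product side, C5-O6 forms as a new bond and C5-O2 drops to a single bond. No bond breaks as drawn. The formal charges on O2 and O6 are gone, and each of these oxygens now has two bonds. The product has a three-membered ring of one carbon and two oxygens. C5 is that carbon and also belongs to the carbon ring, which makes it a spiro centre. The geometries come from B3LYP-D3(BJ)/def2-SVP and stay the same at both levels; the comparison is of electronic energies in the gas phase; by reaction energy is meant the difference between the reactant and the product, each at its lowest located minimum. From M06-2X/def2-TZVP to ωB97M-V/def2-TZVP this step's reaction energy goes from -25.0 kcal/mol to -24.0 kcal/mol: the reaction energy shifts by +1.0 kcal/mol. Over 32 counted steps of this class, the same change of level shifts the reaction energy by +1.3 kcal/mol in the median, by +1.0 kcal/mol to +1.4 kcal/mol in eight of ten; this step, not one of those counted, lies at the lower end of that span. Given a further step of the class, the estimate of the reaction energy at ωB97M-V/def2-TZVP is the value at M06-2X/def2-TZVP plus 1.3 kcal/mol, allowing 0.3 kcal/mol, as far as that span reaches from the median; that margin is on the change of level alone. Applied to this step, the rule turns -25.0 kcal/mol into -23.7 kcal/mol (plus 1.3 kcal/mol); at ωB97M-V/def2-TZVP the calculation gives -24.0 kcal/mol, 0.3 kcal/mol away, inside the margin; taken over unchanged, the value at M06-2X/def2-TZVP would lie 1.0 kcal/mol from the one at ωB97M-V/def2-TZVP.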